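I start with the drawing: `CO[C:8]1=[C:7](c2cccnc2)[C@H:9]2CC[C@@H:6]1[C:4]2=[O:1]>>CO[C:8]1=[CH:6]CC[CH:9]=[C:7]1c1cccnc1.[C-:4]#[O+:1]`. C4 is a carbonyl carbon. It carries O1 and is bonded to the two bridgehead carbons, C6 and C9. A two-carbon bridge also links C6 and C9. C8 carries the methoxy group and stands next to C6. C7 carries the pyridine ring and stands next to C9. C7-C8 is drawn double. Two bonds must break: C9-C4 and C6-C4. C9-C7 rises to a double bond. C8-C6 rises to a double bond. C7-C8 drops to a single bond. C4-O1 rises to a triple bond. The product keeps a six-membered ring.

The step drawn here, read from left to right, is a cheletropic loss of carbon monoxide from a cyclic ketone to a diene.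

How high is the saddle point of this step? Does its number change with the kind of energy? From where do I count it? I fix my terms now. Here the level is ωB97M-V/def2-TZVP//B3LYP-D3(BJ)/def2-SVP in the gas phase, energies are told in electronic energy and a barrier is measured from the reactant at its lowest located minimum, save where something else is named.

I begin with the bare count, and the calculation places the step at a 38.9 kcal/mol barrier at ωB97M-V/def2-TZVP//B3LYP-D3(BJ)/def2-SVP in the gas phase, in electronic energy, above the reactant at its lowest located minimum. One term on, the computed value is a 36.3 kcal/mol barrier at ωB97M-V/def2-TZVP//B3LYP-D3(BJ)/def2-SVP in the gas phase, in electronic energy with zero-point energy, above the reactant at its lowest located minimum. Another term on, I take a 36.7 kcal/mol barrier at ωB97M-V/def2-TZVP//B3LYP-D3(BJ)/def2-SVP in the gas phase, in enthalpy, above the reactant at its lowest located minimum. Then the step has a 35.8 kcal/mol barrier at ωB97M-V/def2-TZVP//B3LYP-D3(BJ)/def2-SVP in the gas phase, in free energy (harmonic, 1 atm), above the reactant at its lowest located minimum.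

The treatment after Grimme gives each vibration an entropy between that of a harmonic oscillator and that of a free rotor, the softer the vibration the closer to the rotor, while zero-point energy and enthalpy stay harmonic. With this treatment, I note a 35.9 kcal/mol barrier at ωB97M-V/def2-TZVP//B3LYP-D3(BJ)/def2-SVP in the gas phase, in free energy (low modes after Grimme, 1 atm), above the reactant at its lowest located minimum.

I change the standard state for the harmonic case and write down a 35.8 kcal/mol barrier at ωB97M-V/def2-TZVP//B3LYP-D3(BJ)/def2-SVP in the gas phase, in free energy (harmonic, 1 M), above the reactant at its lowest located minimum. I change it for the Grimme case and write down a 35.9 kcal/mol barrier at ωB97M-V/def2-TZVP//B3LYP-D3(BJ)/def2-SVP in the gas phase, in free energy (low modes after Grimme, 1 M), above the reactant at its lowest located minimum.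

I have one reactant molecule here, and it has no partner. From which second point can I count? A second starting point stands open, and from it the computed climb is a 38.9 kcal/mol barrier at ωB97M-V/def2-TZVP//B3LYP-D3(BJ)/def2-SVP in the gas phase, in electronic energy, above the minimum at the reactant end of the path.

Where does the step lead? The step has a reaction energy of 4.6 kcal/mol at ωB97M-V/def2-TZVP//B3LYP-D3(BJ)/def2-SVP in the gas phase, in electronic energy, between the minima at the two ends of the path. The calculation shows a reaction energy of 8.3 kcal/mol at B3LYP-D3(BJ)/def2-SVP in the gas phase, in electronic energy, between the minima at the two ends of the path.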